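`C[c:6]1[n:8][n:2](C(F)(F)F)[c:1](=O)[o:3]1>>C[C:6]#[N+:8][N-:2]C(F)(F)F.O=[C:1]=[O:3]`

`C[c:6]1[n:8][n:2](-c2ccc(Cl)cc2)[c:1](=O)[o:3]1>>C[C:6]#[N+:8][N-:2]c1ccc(Cl)cc1.O=[C:1]=[O:3]`

As drawn, from left to right, either reaction is a loss of carbon dioxide from a 1,3,4-oxadiazol-2(3H)-one to a nitrile imine.

Both reactions start from the same five-membered ring, with a carbonyl oxygen on one ring carbon and a methyl group on the other. Going round it, C1 bears the carbonyl oxygen and is bonded to N2 and O3, O3 is bonded to C6, C6 bears the methyl group and is bonded to N8, and N8 is bonded back to N2. In both the trifluoromethyl member and the 4-chlorophenyl member, two ring bonds break, C6-O3 and N2-C1, and no bond forms. The ring thereby opens into two fragments. C1 leaves with O3 and the carbonyl oxygen as carbon dioxide, in which C1-O3 rises to a double bond. The other fragment is the chain of C6, N8 and N2: C6-N8 is drawn there as a triple bond, N8 carries a formal positive charge and N2 a formal negative charge. The one group that differs sits directly on N2, an atom that loses a bond: the trifluoromethyl member has a trifluoromethyl group there, bonded through its carbon, and the 4-chlorophenyl member has a 4-chlorophenyl group, bonded through a ring carbon. That group stays on N2 in the nitrile imine.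

Every barrier below is an electronic energy in the gas phase; both members' barriers are counted from the reactant at its lowest located minimum; the energies at both levels rest on the geometries optimised at B3LYP-D3(BJ)/def2-SVP; which barrier is the lower is said only for gaps over 1.0 kcal/mol. At B3LYP-D3(BJ)/def2-SVP the calculation gives 50.2 kcal/mol for the trifluoromethyl member and 54.1 kcal/mol for the 4-chlorophenyl member; the gap is 3.9 kcal/mol, and the lower barrier is the trifluoromethyl member's. The trifluoromethyl member comes to a barrier of 46.4 kcal/mol at B3LYP-D3(BJ)/def2-TZVP, the 4-chlorophenyl member to one of 51.6 kcal/mol; between the two lies a gap of 5.2 kcal/mol, the trifluoromethyl member being the lower. The change from B3LYP-D3(BJ)/def2-SVP to B3LYP-D3(BJ)/def2-TZVP moves the trifluoromethyl member's barrier by -3.8 kcal/mol and the 4-chlorophenyl member's by -2.5 kcal/mol; the 4-chlorophenyl member's barrier less the trifluoromethyl member's makes a gap of +3.9 kcal/mol before the change and of +5.2 kcal/mol after, a move of 1.3 kcal/mol. Over 86 counted pairs, made of 41 reactions of this class, a single barrier moves by a median of 2.5 kcal/mol, the gap of a pair by a median of 0.1 kcal/mol, signs left aside; eight of ten gaps keep within 0.4 kcal/mol; where the gap is called at B3LYP-D3(BJ)/def2-SVP, in 29 pairs, the order holds at B3LYP-D3(BJ)/def2-TZVP in 26, turns in none and is too close to call in 3; the count holds this pair too. With a further pair of the class in view, what the gap is at B3LYP-D3(BJ)/def2-SVP serves as the estimate at B3LYP-D3(BJ)/def2-TZVP, and 0.4 kcal/mol is what eight of ten keep within; a single barrier is another matter: its median move, 2.5 kcal/mol, is at least twice the gap's, 0.1 kcal/mol; the 0.4 kcal/mol comes from the spread of the gaps' moves and holds nothing of the error of either level. Worked on this pair: a move of 1.3 kcal/mol, beyond the 0.4 kcal/mol that eight of ten keep; the order of the two holds, with the trifluoromethyl member the lower at B3LYP-D3(BJ)/def2-SVP as at B3LYP-D3(BJ)/def2-TZVP.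

How often such an estimate holds was counted on some computed cases of the class; for further cases it may hold less often.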